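`N#Cc1ccc([C@H:1]([CH:5]=[CH2:2])[O:7][C:4]#[N:6])cc1`

The ring of reacting atoms at the saddle point of this step has six members, C1, C5, C2, N6, C4 and O7, and each of them carries its label in the reaction as drawn: `N#Cc1ccc([C@H:1]([CH:5]=[CH2:2])[O:7][C:4]#[N:6])cc1>>N#Cc1ccc(/[CH:1]=[CH:5]/[CH2:2][N:6]=[C:4]=[O:7])cc1`. As drawn, from left to right, this step is a [3,3]-sigmatropic rearrangement of an allylic cyanate or thiocyanate to an isocyanate or isothiocyanate.

The reactant, `[CH2:2]=[CH:5][C@H:1]([O:7][C:4]#[N:6])c1ccc(C#N)cc1`, is built on a benzene ring with two substituents in para relation. One of them is a cyano group, which carries no label and stands outside the list of bonds that change. The other is the carbon C1, the benzylic carbon of the molecule and, as drawn, a stereocentre. C1 bears one hydrogen, the aryl group, the vinyl unit made of C5 and C2, and the oxygen O7. C5 bears one hydrogen, and C2 is a methylene end with no substituent. O7 links C1 to C4, and C4 is joined to N6 by a triple bond: these three atoms are the cyanate group, attached to C1 through its oxygen.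

The product, `N#Cc1ccc(/[CH:1]=[CH:5]/[CH2:2][N:6]=[C:4]=[O:7])cc1`, holds the same atoms in a new connection. The new bond N6-C2 forms. The bond O7-C1 breaks. C1-C5 rises to a double bond, and C5-C2 drops to a single bond. C4-O7 rises to a double bond, and N6-C4, a triple bond as drawn in the reactant, drops to a double bond. The cyanate unit thus leaves C1 by its oxygen and arrives at C2, the other end of the allyl unit, by its nitrogen.

In the product, C1 bears one hydrogen and the aryl group and is doubly bonded to C5, and the stereocentre of the reactant is gone. The double bond is drawn trans, with the aryl group on C1 and the methylene C2 on C5. C2 now stands between C5 and N6, and N6, C4 and O7 are the isocyanate group, with the oxygen at its open end. The cyano group stands para to C1 at both ends of the step.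

A bond's progress is the share made of its change in Wiberg bond order from end to end of the path; the energies, electronic, in the gas phase, at B3LYP-D3(BJ)/def2-SVP, count from the minimum at the reactant end of the path. The step has a barrier of 10.0 kcal/mol and a reaction energy of -35.4 kcal/mol. At the saddle point N6-C2 measures 2.66 Å (bond order 0.11) and O7-C1 measures 1.98 Å (bond order 0.37). At the saddle point the two forming and breaking bonds have come 33% of their way on the mean; its class, 162 steps computed alike, has a median of 38%, with eight of ten from 34% to 41%: this step lies at the lower edge of that span, within a point of its end. Halved at the median of their reaction energies, -29.8 kcal/mol, these steps show a median of 36% at the saddle points of the more downhill half and of 40% in the other half: in this class the bonds have come less far at the saddle points of the more downhill steps; this step is of the more downhill half. Three classes, computed alike and ordered by their median reaction energies, each with that median and, behind it, the median of how far the bonds have come at its saddle points: an allylboration of an aldehyde, 67 steps: -36.4 kcal/mol, 38%; this step's class, 162 steps: -29.8 kcal/mol, 38%; a loss of carbon monoxide from a pyrrole-2,3-dione to an imidoylketene, 49 steps: +39.7 kcal/mol, 75%. In this step's class the bonds have come within 4 points of the class's median in eight of ten or more of the steps: so much to allow for on a next step of the class; less far the more downhill that next step is. With the geometries unchanged, a better level, ωB97M-V/def2-TZVP, gives this step a barrier of 15.5 kcal/mol and a reaction energy of -29.3 kcal/mol. At ωB97M-V/def2-TZVP the median reaction energy for this step's class would be about -24 kcal/mol in place of -29.8 kcal/mol. At ωB97M-V/def2-TZVP the median reaction energy for the loss of carbon monoxide from a pyrrole-2,3-dione to an imidoylketene would be about +31 kcal/mol in place of +39.7 kcal/mol.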